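`c1c[n:5][c:1]([N:6]=[N+:7]=[N-:2])o1>>c1c[n:5]2[n:2][n:7][n:6][c:1]2o1`

`Fc1co[c:1]([N:6]=[N+:7]=[N-:2])[n:5]1>>Fc1co[c:1]2[n:6][n:7][n:2][n:5]12`

One class holds both reactions shown: taken from left to right as drawn, either one is an azide-tetrazole ring closure. The hydrogen member and the fluoro member share one change of bonds. The left-hand side of each has a five-membered ring of three carbons, one nitrogen and one oxygen, and this ring carries an azide chain. The chain is attached through N6 to C1, the ring carbon between N5 and the ring oxygen, and it runs N6, N7, N2, with a formal positive charge on N7 and a formal negative charge on N2. The right-hand side of each has two fused five-membered rings and no formal charges. The new ring consists of C1, N6, N7, N2 and N5, and it shares C1-N5 with the old ring. The N5-N2 bond forms and closes this ring; no bond breaks. The one changed group stands on the ring carbon bonded to N5: hydrogen in the hydrogen member, fluorine in the fluoro member, on both sides of the reaction. That carbon is next to N5, with N5 between it and C1.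

What is compared throughout is the electronic reaction energy at B3LYP-D3(BJ)/def2-SVP; a reaction energy is, for both members, the difference between the reactant and the product, each at its lowest located minimum, left-hand side subtracted from right-hand side; which member has the lower, that is the more negative, reaction energy is said only for differences above 1.0 kcal/mol; the same structures, those optimised in the gas phase, are used in both media. The hydrogen member has a reaction energy of 15.4 kcal/mol in the gas phase, the fluoro member one of 23.0 kcal/mol; the difference comes to 7.6 kcal/mol, and the lower value belongs to the hydrogen member. In a conductor-like polarizable continuum model of toluene, 12.1 kcal/mol is computed as the reaction energy of the hydrogen member, 20.3 kcal/mol as that of the fluoro member; the hydrogen member's reaction energy is the lower of the two, by 8.2 kcal/mol. Run the fluoro member's reaction forwards and the hydrogen member's backwards, on paper: the energy of that exchange is the fluoro member's reaction energy less the hydrogen member's. Putting the conductor-like model of toluene in place of the gas phase shifts the hydrogen member's reaction energy by -3.3 kcal/mol and the fluoro member's by -2.7 kcal/mol; that takes the difference from +7.6 kcal/mol to +8.2 kcal/mol: a change of 0.6 kcal/mol. For 217 pairs from 176 reactions of the class, one reaction energy shifts by 3.1 kcal/mol and a pair's difference by 0.2 kcal/mol (median sizes); in eight pairs out of ten the difference changes by 0.4 kcal/mol at most; 57 pairs can be ranked in the gas phase, and in the conductor-like model of toluene the ranking is unchanged in 47, reversed in none and lost, as too close, in 10; this pair was itself counted. In the case of one more pair from this class, estimate the difference in the conductor-like model of toluene by the one in the gas phase; eight times out of ten the two lie within 0.4 kcal/mol; the ranking is kept in 47 of 57 ranked pairs; one reaction energy alone shifts by 3.1 kcal/mol in the median, at least double the 0.2 kcal/mol of a difference; agreement between the two settings is counted; the accuracy of the continuum model is a separate matter. In this pair the difference changes by 0.6 kcal/mol, outside the rule's 0.4 kcal/mol; the ranking is the same both times: the hydrogen member lies lower in the gas phase and in the conductor-like model of toluene.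

How often such an estimate holds was counted on some computed cases of the class; for further cases it may hold less often.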